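Let us put the reaction on the board: `C=C[N:5]=[N+:6]=[N-:4].CCC/[CH:7]=[CH:1]/C>>C=C[N:5]1[N:6]=[N:4][C@@H:1](C)[C@@H:7]1CCC`. The azide `C=C[N:5]=[N+:6]=[N-:4]` carries a vinyl group on N5, and N4 is its terminal nitrogen. In the alkene `C/[CH:1]=[CH:7]/CCC`, C7 bears the propyl group and C1 bears a methyl group. N5-C7 and N4-C1 are the two bonds that form, and the atoms N5, N6, N4, C1 and C7 close a ring of five atoms. As drawn, C7-C1 drops to a single bond, and so does N5-N6.

Now we make one change. We keep the azide and take the alkene `C/[CH:1]=[CH:7]/C(=O)CC`, where a propanoyl group stands on C7 in place of the propyl group. Its carbonyl carbon is bonded directly to C7, whereas the propyl group reaches C7 through a methylene carbon. The change therefore sits on an atom that gains a bond, and C1, the atom next to it, gains the other new bond.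

What does this one change do to the barrier? And what happens at C7, where the group sits, and at C1, one atom away? We need energies now. What follows is electronic energy at ωB97M-V/def2-TZVP on geometries from B3LYP-D3(BJ)/def2-SVP in the gas phase, with each barrier counted from the separated molecules, wherever nothing else is named. In the calculation, going from the propanoyl member to the propyl member raises the barrier in electronic energy above the separated molecules at ωB97M-V/def2-TZVP//B3LYP-D3(BJ)/def2-SVP in the gas phase by 1.3 kcal/mol, from 19.2 kcal/mol to 20.5 kcal/mol.

Let us draw the transition states, with the reacting atoms in a ring of five atoms; the carbonyl group of the propanoyl member stands s-trans. The group sits on C7. The next bond to ask about is N5-C7. In the optimised structures, N5-C7 at the transition state of the propanoyl member, 2.16 Å, is shorter than that bond at the transition state of the propyl member, 2.20 Å. Then we move one atom along, to N4-C1. There, N4-C1 at the transition state of the propanoyl member, 2.07 Å, is shorter than that bond at the transition state of the propyl member, 2.13 Å.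

How do the two distances stand inside each member? For the propyl group, N5-C7 at the transition state of the propyl member, 2.20 Å, is longer than N4-C1, 2.13 Å. With the propanoyl group on C7, N5-C7 at the transition state of the propanoyl member, 2.16 Å, is longer than N4-C1, 2.07 Å.

Distances are one measure, and we can take up a second one. Bond orders are Wiberg bond orders in the IAO basis, at B3LYP-D3(BJ)/def2-SVP. Setting the two members side by side on this measure, the two members are about the same in the share of its change in bond order that N5-C7 has made and the share of its change in bond order that N4-C1 has made, all at the transition state. Where do these saddle points sit along the path? The transition state is early in both members.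

Where does each step end, once the ring is closed? For the two products, the calculation has it that the reaction energy in electronic energy between the separate, relaxed molecules of the two sides at ωB97M-V/def2-TZVP//B3LYP-D3(BJ)/def2-SVP in the gas phase for the propanoyl member, -32.4 kcal/mol, is higher than that for the propyl member, -34.9 kcal/mol.

Does the barrier go along with the N4-C1 distance at the transition state in this pair?

In this pair the lower barrier in electronic energy above the separated molecules at ωB97M-V/def2-TZVP//B3LYP-D3(BJ)/def2-SVP in the gas phase goes with the shorter N4-C1 distance at the transition state.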